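`C[C:6](C)=[CH:2][CH2:7][O:1][S@:5](=O)c1cccc(Cl)c1`

Let's start with what stands around the reacting atoms. C6 carries two methyl groups and is double-bonded to C2. C2 is joined to the methylene carbon C7, and C7 is bonded to O1. O1 is bonded to S5, which also holds a second oxygen and a phenyl ring with a chlorine at the meta position. We write the step out in full, with those labels on it: `C[C:6](C)=[CH:2][CH2:7][O:1][S@:5](=O)c1cccc(Cl)c1>>C[C:6](C)([CH:2]=[CH2:7])[S:5](=O)(c1cccc(Cl)c1)=[O:1]`. As drawn, from left to right, this step is a [2,3] rearrangement of an allyl sulfinate to an allyl sulfone.

Now we read the two sides against each other. C6-S5 forms, and C7-O1 breaks. C2-C7 rises to a double bond, C6-C2 drops to a single bond, and O1-S5 rises to a double bond. On the right-hand side, C6 holds both methyl groups, C2 and S5, while S5 holds two oxygens and the ring. At the transition state, the reacting atoms S5, O1, C7, C2 and C6 form a ring of five atoms.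

That leaves three questions on the board. How high is the saddle point on this path? How far does that figure move when the same structures go to other levels? And where does the step end, relative to where it began?

Before we write any energy down, we agree on a convention: unless the sentence names something else, read every energy as electronic energy at ωB97M-V/def2-TZVP on geometries from B3LYP-D3(BJ)/def2-SVP in the gas phase and every barrier as measured from the reactant at its lowest located minimum. This saddle point carries a barrier of 36.3 kcal/mol at ωB97M-V/def2-TZVP//B3LYP-D3(BJ)/def2-SVP in the gas phase, in electronic energy, above the reactant at its lowest located minimum.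

Now we turn to the level of theory. Keeping the structures of the saddle point and of the minima on both sides as B3LYP-D3(BJ)/def2-SVP gave them, the barrier in electronic energy above the reactant at its lowest located minimum in the gas phase is 35.7 kcal/mol at B3LYP-D3(BJ)/def2-SVP, 34.0 kcal/mol at B3LYP-D3(BJ)/6-31G(d), 42.6 kcal/mol at ωB97X-D/def2-SVP and 36.3 kcal/mol at ωB97M-V/def2-TZVP. Next we hold the results against the level that gave the geometries. With B3LYP-D3(BJ)/def2-SVP as the reference, B3LYP-D3(BJ)/6-31G(d)//B3LYP-D3(BJ)/def2-SVP gives a barrier, counted from the reactant at its lowest located minimum, that is 1.7 kcal/mol lower, in electronic energy in the gas phase. Beside that shift we write the other one: with B3LYP-D3(BJ)/def2-SVP as the reference, ωB97X-D/def2-SVP//B3LYP-D3(BJ)/def2-SVP gives a barrier, counted from the reactant at its lowest located minimum, that is 6.9 kcal/mol higher, in electronic energy in the gas phase.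

Where the step leads comes last. We write down a 2.8 kcal/mol reaction energy at B3LYP-D3(BJ)/def2-SVP in the gas phase, in electronic energy, between the minima at the two ends of the path. We also write down a -10.1 kcal/mol reaction energy at ωB97M-V/def2-TZVP//B3LYP-D3(BJ)/def2-SVP in the gas phase, in electronic energy, between the minima at the two ends of the path.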